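In `N#C[C:3]#[CH:4].C[S:1][OH:5]>>C[S@:1]([C:3](C#N)=[CH2:4])=[O:5]`, the bonds to be made are C3-S1 and C4-H5, and the bond to be broken is O5-H5. As drawn, from left to right, this step is a syn addition of a sulfenic acid to an alkyne over five centres, giving the vinyl sulfoxide. The alkyne is cyanoacetylene: its triple bond joins C3, which carries the cyano group, to C4, a terminal carbon with one hydrogen. The other reactant is methanesulfenic acid, in which S1 carries a methyl group and a single bond to O5, and O5 carries H5. H5 passes from O5 to C4. The product side is a single molecule, in which C4-C3 drops to a double bond and S1-O5 rises to a double bond. C3 there carries S1 and the cyano group, and C4 is a methylene end holding the former H5 and the alkyne's hydrogen. S1 carries the methyl group, O5 and C3, and the drawing gives one configuration at this sulfur. Electronic energies in the gas phase are used throughout; a reaction energy is the difference between the separate, relaxed molecules of the two sides; both levels are run on one set of geometries, from B3LYP-D3(BJ)/def2-SVP. From B3LYP-D3(BJ)/def2-SVP to ωB97M-V/def2-TZVP this step's reaction energy goes from -27.0 kcal/mol to -33.4 kcal/mol: the reaction energy shifts by -6.4 kcal/mol. Within the class, over 339 counted steps, the same change of level shifts the reaction energy by -4.4 kcal/mol in the median, by -5.1 kcal/mol to -2.8 kcal/mol in eight of ten; this step, one of those counted, lies under that span. For a further step in this class, the class's rule gives that step's reaction energy at ωB97M-V/def2-TZVP as the one at B3LYP-D3(BJ)/def2-SVP less 4.4 kcal/mol; 1.6 kcal/mol is the margin, that span's farthest reach from its median; the margin tells how well the one level can stand in for the other in this class, not how accurate either is. Applied to this step, the rule turns -27.0 kcal/mol into -31.4 kcal/mol (less 4.4 kcal/mol), where ωB97M-V/def2-TZVP gives -33.4 kcal/mol; the difference, 2.0 kcal/mol, is outside the margin; the rule aside, 6.4 kcal/mol separates the value at B3LYP-D3(BJ)/def2-SVP from the value at ωB97M-V/def2-TZVP.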